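`[F:6][C:2][F:7].O=[N+]([O-])c1ccc([C:9]#[C:5]c2ccccc2)cc1>>O=[N+]([O-])c1ccc([C:9]2=[C:5](c3ccccc3)[C:2]2([F:6])[F:7])cc1`

`[F:6][C:2][F:7].c1ccc(O[C:9]#[C:5]c2ccccc2)cc1>>c1ccc(O[C:9]2=[C:5](c3ccccc3)[C:2]2([F:6])[F:7])cc1`

Taken from left to right as drawn, the one reaction is an addition of a singlet carbene to an alkyne (a cyclopropene forms) and so is the other.

Both reactions have the same carbene on the left-hand side, with C2 bearing F6 and F7, and in both its partner is an alkyne with a phenyl ring on C5. In the 4-nitrophenyl member, C9 of that alkyne carries a 4-nitrophenyl group. In the phenoxy member, C9 carries a phenoxy group. The right-hand side of each member is one molecule, a cyclopropene whose ring is made up of C2, C5 and C9, with F6 and F7 on C2. Two bonds stand on the right-hand side that the left-hand side lacks: C2-C9 and C2-C5, the new bonds that close the ring. No bond is gone outright: C9-C5, drawn triple on the left-hand side, is drawn double on the right-hand side. The one group changed from one member to the other is the group on C9. On both sides of the reaction it sits on an atom whose bonds change: on an alkyne carbon on the left-hand side, on a ring carbon on the right-hand side. In the 4-nitrophenyl member a benzene ring carbon is bonded directly to C9, and the nitro group stands para to that carbon. In the phenoxy member an oxygen atom is bonded directly to C9, and the phenyl ring of the group stands on that oxygen.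

A reaction energy is, for both members, the difference between the separate, relaxed molecules of the two sides, left-hand side subtracted from right-hand side; structures are not part of the comparison: reactants and products are the gas-phase ones in both media; two reaction energies within 1.0 kcal/mol of each other are too close to call; otherwise the more negative one is named as the lower; the four reaction energies are electronic energies, computed at B3LYP-D3(BJ)/def2-SVP. In the gas phase the reaction energy of the 4-nitrophenyl member is -56.6 kcal/mol and that of the phenoxy member -64.6 kcal/mol; the difference comes to 8.0 kcal/mol, and the lower value belongs to the phenoxy member. The reaction energies in a conductor-like polarizable continuum model of toluene are -56.9 kcal/mol (the 4-nitrophenyl member) and -64.3 kcal/mol (the phenoxy member); the phenoxy member's reaction energy is the lower of the two, by 7.4 kcal/mol. Run the phenoxy member's reaction forwards and the 4-nitrophenyl member's backwards, on paper: the energy of that exchange is the phenoxy member's reaction energy less the 4-nitrophenyl member's. The 4-nitrophenyl member's reaction energy shifts by -0.3 kcal/mol between the gas phase and the conductor-like model of toluene; the phenoxy member's shifts by +0.3 kcal/mol; the difference was -8.0 kcal/mol and becomes -7.4 kcal/mol: a change of 0.6 kcal/mol. From 135 reactions of this class 177 pairs were formed and counted: 0.2 kcal/mol is the median size of a difference's change, 0.3 kcal/mol that of a reaction energy's shift; in eight pairs out of ten the change is 0.4 kcal/mol or less; a lower member can be named in the gas phase in 79 pairs: in the conductor-like model of toluene the same member is lower in 72, the other in none, and the call is too close in 7; this pair was itself counted. Given a further pair from this class, the difference in the conductor-like model of toluene can be put equal to the one in the gas phase, a rule that is off by 0.4 kcal/mol or less eight times out of ten; the ranking is kept in 72 of 79 ranked pairs; one reaction energy alone shifts by 0.3 kcal/mol in the median, more than the 0.2 kcal/mol of a difference but short of double; the 0.4 kcal/mol reflects how the differences scatter, not how accurate the continuum model is. Carried over unchanged, this pair's difference would be off by 0.6 kcal/mol, outside the 0.4 kcal/mol allowed; and the phenoxy member keeps the lower reaction energy from the gas phase to the conductor-like model of toluene.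

How often such an estimate holds was counted on some computed cases of the class; for further cases it may hold less often.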